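Which bonds have to be made and which have to be broken in `O=[C:3]=[CH:7]F.O=[N+]([O-])c1cccc([CH:6]=[O:1])c1>>O=[N+]([O-])c1cccc([C@@H:6]2[C@@H:7](F)[C:3](=O)[O:1]2)c1`?

The step drawn here, read from left to right, is a [2+2] cycloaddition of a ketene with a carbonyl compound to a beta-lactone.

Two bonds have to be made: C7-C6 forms, and C3-O1 forms. Neither exists in the starting materials, where C3 and C7 belong to the ketene and C6 and O1 belong to the aldehyde. No bond has to be broken outright. Two double bonds each give up their second bond instead: C7-C3 drops to a single bond, and C6-O1 drops to a single bond.

Now take each molecule in turn. The ketene is `O=[C:3]=[CH:7]F`, fluoroketene. C3 is its central carbon, double-bonded both to C7 and to its own oxygen. That oxygen carries no label, and its bond to C3 is drawn double on both sides of the arrow. C7 bears a fluorine and a hydrogen.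

The carbonyl partner is `O=[N+]([O-])c1cccc([CH:6]=[O:1])c1`, meta-nitrobenzaldehyde. C6 is the aldehyde carbon: it bears a hydrogen and the benzene ring, and it is double-bonded to O1. The nitro group, drawn with a positive nitrogen and a negative oxygen, stands meta to C6 on the benzene ring, and none of its bonds changes.

The product is `O=[N+]([O-])c1cccc([C@@H:6]2[C@@H:7](F)[C:3](=O)[O:1]2)c1`. What is new in it is a four-membered ring of three carbons and one oxygen, a cyclic ester. C3 is now the carbonyl carbon of that ester, C7 bears fluorine and hydrogen, and C6 bears hydrogen and the nitrophenyl group. C6 and C7 are both drawn as stereocentres with a defined configuration.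

Both barriers count from the separated molecules, at B3LYP-D3(BJ)/def2-SVP in the gas phase, with geometries and harmonic frequencies of that level; in this class two molecules meet at the saddle point.

Zero-point energy is what a molecule's vibrations keep at absolute zero; a barrier takes in its change from starting point to saddle point.

The barrier goes from 6.3 kcal/mol in electronic energy to 7.8 kcal/mol with zero-point energy: by +1.5 kcal/mol.

380 reactions counted for the class: a median correction of +1.6 kcal/mol, four in five between +1.2 kcal/mol and +1.9 kcal/mol.

Adding 1.6 kcal/mol to the electronic barrier of each of these reactions gave the one with zero-point energy to within 0.4 kcal/mol in at least four cases in five: the margin to keep.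

6.3 kcal/mol plus 1.6 kcal/mol makes 7.9 kcal/mol; computed: 7.8 kcal/mol; the gap, 0.1 kcal/mol, lies inside the margin.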